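The bonds to be made and broken can be read from the drawn step, `O=C1CC[N+:2](=[CH2:8])[N-:7]1.c1ccc([C:4]#[CH:1])nc1>>O=C1CC[N:2]2[CH2:8][C:4](c3ccccn3)=[CH:1][N:7]12`. Two bonds form, C8-C4 and N7-C1. C8-N2 drops to a single bond. C4-C1, a triple bond on the left, stands as a double bond on the right. On the left, N2 and N7 are neighbours in a five-membered ring that also holds the carbonyl carbon and two methylene groups. N2 carries a formal positive charge and the exocyclic methylene carbon C8, and N7 carries a formal negative charge. The other partner is a terminal alkyne: C1 bears the hydrogen, and C4 bears the pyridine ring, attached at the carbon next to the ring nitrogen. C8 ends up bonded to C4 and N7 to C1, so a new five-membered ring closes, made of N2, C8, C4, C1 and N7, and N2 and N7 belong to both rings of the product. The step drawn here, read from left to right, is a 1,3-dipolar cycloaddition of an azomethine imine to an alkyne.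

How high does the saddle point of this step lie above the separated molecules, and how far does that number differ from one level to the next? What reaction energy goes with each level?

The saddle point and the minima on both sides were optimised at B3LYP-D3(BJ)/def2-SVP, and each other level here is a single point on those geometries. The level is B3LYP-D3(BJ)/def2-SVP in the gas phase, the energies are given in electronic energy and a barrier is counted from the separated molecules, unless something else is named. For the step as drawn, the calculation gives a barrier of 2.0 kcal/mol above the separated molecules, in electronic energy at B3LYP-D3(BJ)/def2-SVP in the gas phase. The whole step carries a reaction energy that comes to -66.8 kcal/mol between the separate, relaxed molecules of the two sides, in electronic energy at B3LYP-D3(BJ)/def2-SVP in the gas phase.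

The next level takes another basis set: B3LYP-D3(BJ)/6-31G(d). Its single point has a barrier of 1.6 kcal/mol above the separated molecules, in electronic energy at B3LYP-D3(BJ)/6-31G(d)//B3LYP-D3(BJ)/def2-SVP in the gas phase, and for the same saddle point the calculation has a barrier of 13.7 kcal/mol above the complex of the two partners, in electronic energy at B3LYP-D3(BJ)/6-31G(d)//B3LYP-D3(BJ)/def2-SVP in the gas phase. The depth of the complex is no sharp number here: in a double-zeta basis close partners borrow each other's basis functions, and that lowers both the complex and the transition state by a few kcal/mol against the separated molecules. This single point also carries a reaction energy that comes to -65.6 kcal/mol between the separate, relaxed molecules of the two sides, in electronic energy at B3LYP-D3(BJ)/6-31G(d)//B3LYP-D3(BJ)/def2-SVP in the gas phase. In electronic energy in the gas phase, the change from B3LYP-D3(BJ)/def2-SVP to B3LYP-D3(BJ)/6-31G(d)//B3LYP-D3(BJ)/def2-SVP moves the barrier, counted from the separated molecules, by 0.4 kcal/mol: the two values count as about the same.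

The remaining level takes another functional: ωB97X-D/def2-SVP. This single point has a barrier of 4.2 kcal/mol above the separated molecules, in electronic energy at ωB97X-D/def2-SVP//B3LYP-D3(BJ)/def2-SVP in the gas phase. For the whole step it carries a reaction energy that comes to -73.0 kcal/mol between the separate, relaxed molecules of the two sides, in electronic energy at ωB97X-D/def2-SVP//B3LYP-D3(BJ)/def2-SVP in the gas phase. In electronic energy in the gas phase, the change from B3LYP-D3(BJ)/def2-SVP to ωB97X-D/def2-SVP//B3LYP-D3(BJ)/def2-SVP raises the barrier, counted from the separated molecules, by 2.2 kcal/mol. Outside that comparison, ωB97M-V/def2-TZVP, which benchmarks usually find more accurate, gives this step a barrier of 6.5 kcal/mol above the separated molecules and a reaction energy of -63.4 kcal/mol on the same geometries.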